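Here is the reaction as drawn: `N#CC[N:8]=[N+:1]=[N-:7].CCO[CH:3]=[C:2](C)C>>CCO[C@H:3]1[N:7]=[N:1][N:8](CC#N)[C:2]1(C)C`. The forecaster thought first of the ethoxy group on C3, and it reasoned that this group should polarize the alkene strongly.

As drawn, from left to right, this step is a 1,3-dipolar cycloaddition of an azide to an alkene. Partner A is `N#CC[N:8]=[N+:1]=[N-:7]`, which bears N1, N7 and N8, and partner B is `CCO[CH:3]=[C:2](C)C`, which bears C2 and C3.

Before going on, read the drawing with care, because everything that follows hangs on it. In the azide, N8 carries the cyanomethyl group, N7 is the terminal nitrogen, and N1 stands between them. In the alkene, C3 carries the ethoxy group and a hydrogen, while C2 carries two methyl groups. Two bonds form, N7-C3 and N8-C2. C2-C3 drops to a single bond. N8-N1 drops to a single bond as well. The drawn product has a five-membered ring.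

Now, what should each end of the alkene do? The forecaster reasoned that C3 would be the electrophilic end and that C2 would be the nucleophilic end. What about the azide? The forecaster mistook the terminal nitrogen N7 for the end that best donates electron density, which in an azide is the substituted nitrogen, here N8. It expected the approach of N7 to C3 to run ahead, giving the shorter of the two distances. The forecaster expected N8-C2 to lag, partly because of the two methyl groups on C2 beside the nitrogen that bears the cyanomethyl group.

How high should the barrier be? The forecaster judged the donor-acceptor match to be only partial, since the most nucleophilic carbon would be paired with the substituted nitrogen. It reasoned that the methyl groups on C2 would add a further cost. The forecaster concluded that the barrier would carry both penalties.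

And where on the path should the saddle point lie? The forecaster pictured a ring far from formed, with the double bonds of both partners only partly reorganized. It concluded that the transition state would sit centrally between the separated reactants and the product.

Now turn to the calculation. What does the path look like? The path has a single stage. Its saddle point has a single imaginary frequency of 359i cm-1. What does that motion do to the two new bonds? Of the stretching of the two forming bonds in the imaginary mode, N8-C2 makes up 41%, and of the stretching of the two forming bonds in the imaginary mode, N7-C3 makes up 59%.

Next, the geometry, one bond at a time. The optimised structure has N8-C2 at 2.21 Å at the transition state. The forecast of 2.32 Å for N8-C2 proved 0.11 Å too long, which counts as a hit. Its partner comes in with N7-C3 at 2.16 Å. The forecast of 2.15 Å for N7-C3 proved 0.01 Å too short, which counts as a hit. For scale, keep the finished ring in mind, where you meet N8-C2 at 1.48 Å at the product end of the path and N7-C3 at 1.49 Å.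

What about the bonding itself? The charges are IAO charges and the bond orders are of Wiberg's kind, in the IAO basis, at B3LYP-D3(BJ)/def2-SVP. The saddle point carries N8-C2 with a bond order of 0.27 at the transition state and N7-C3 with a bond order of 0.34. Inside the two partners you find N8-N1 with a bond order of 1.39, C2-C3 with a bond order of 1.43 and N1-N7 with a bond order of 2.05. How far along is each new bond? N8-C2 stands at 29% of its change in bond order, and N7-C3 stands at 36% of its change in bond order. The two forming bonds have made 33% of their change in bond order on average. The blind forecast that the transition state would be central does not hold: this is an early transition state.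

Does charge cross between the partners on the way up? Partner A has taken up 0.20 e of charge at the transition state, and partner B has given up 0.20 e of charge at the transition state.

Energies remain, and you need their convention first. Unless something else is named, an energy here is an electronic energy at ωB97M-V/def2-TZVP on geometries from B3LYP-D3(BJ)/def2-SVP in the gas phase and a barrier is counted from the separated molecules. Which frontier orbitals face each other? Here you have the HOMO of partner B at -5.6 eV at B3LYP-D3(BJ)/def2-SVP, opposite the LUMO of partner A at -1.6 eV at B3LYP-D3(BJ)/def2-SVP. The other pairing is worth a look too, and the gap from the HOMO of partner A to the LUMO of partner B at B3LYP-D3(BJ)/def2-SVP, 8.9 eV, is larger than the gap from the HOMO of partner B to the LUMO of partner A at B3LYP-D3(BJ)/def2-SVP, 4.1 eV.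

What does the whole step deliver? The calculation gives a reaction energy that comes to -35.1 kcal/mol in electronic energy between the separate, relaxed molecules of the two sides at ωB97M-V/def2-TZVP//B3LYP-D3(BJ)/def2-SVP in the gas phase.

Finally, how high is the climb? Across the methods tried, the barrier in electronic energy above the separated molecules in the gas phase, always with the saddle point and the minima on both sides as optimised at B3LYP-D3(BJ)/def2-SVP, comes to 13.2 kcal/mol at B3LYP-D3(BJ)/def2-SVP, 20.7 kcal/mol at B3LYP/6-31G(d), 23.4 kcal/mol at M06-2X/def2-TZVP, 18.7 kcal/mol at ωB97X-D/6-311+G(d,p) and 20.6 kcal/mol at ωB97M-V/def2-TZVP. The blind forecast of 22.0 kcal/mol for the barrier in electronic energy above the separated molecules at ωB97M-V/def2-TZVP//B3LYP-D3(BJ)/def2-SVP in the gas phase proved 1.4 kcal/mol too high, which counts as a hit.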